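`CC(=O)OC[C:5](=O)[C:4]1(C)[CH:2]=[CH:9][CH:7]=[CH:8]1`

As drawn, the ring carbon C4 carries two groups besides its ring bonds: a methyl group and the ketone carbon C5, whose side chain ends in an acetoxy group. The ring neighbours of C4 are C2 and C8, and each of these carries one hydrogen. The step as drawn is `CC(=O)OC[C:5](=O)[C:4]1(C)[CH:2]=[CH:9][CH:7]=[CH:8]1>>CC(=O)OC[C:5](=O)[C@@H:2]1[C:4](C)=[CH:8][CH:7]=[CH:9]1`. The bond C5-C2 forms and the bond C5-C4 breaks. In the drawing, C4-C8 and C9-C7 rise to double bonds, while C2-C9 and C7-C8 drop to single bonds. As drawn, from left to right, this step is a [1,5]-sigmatropic shift of an acyl group around a cyclopentadiene ring.

From the structures one would expect C5 to bridge the C4-C2 edge of the ring. The forecaster reasoned that the carbonyl pi system would stabilize this bridged arrangement. The forecaster judged the barrier from that stabilization and named a figure for it. The forecaster expected the two bond changes to be coupled, since C5 would bridge both ring atoms at once. It expected them to progress through a single continuous stage with no intermediate. The forecaster reasoned that the methyl group would end up on a more substituted and more stable ring alkene. It expected a step running downhill, and so a transition state that should lie early, with C5-C4 only partly stretched and C5-C2 still long.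

Now the path. Energies are given in electronic energy at B3LYP-D3(BJ)/def2-SVP in the gas phase and a barrier is counted from the minimum at the reactant end of the path, unless something else is named. Throughout, the bond orders are of Wiberg's kind, in the IAO basis. The atoms to watch are C5, C2 and C4. The point at 3% of the stretch of the path in which the bonds change has an electronic energy at B3LYP-D3(BJ)/def2-SVP in the gas phase of 5.9 kcal/mol above the minimum at the reactant end of the path, with 2.25 Å for C5-C2 (bond order 0.08), 1.56 Å for C5-C4 (0.87).

Where on this stretch does the transition state lie? The transition state is reached at 51% of the stretch of the path in which the bonds change. What do C5-C2 and C5-C4 look like there? The point at 51% of the stretch of the path in which the bonds change has an electronic energy at B3LYP-D3(BJ)/def2-SVP in the gas phase of 21.3 kcal/mol above the minimum at the reactant end of the path, with 1.87 Å for C5-C2 (bond order 0.45), 1.85 Å for C5-C4 (0.47). At the transition state, C5-C4 and C5-C2 are about equally far along. As for the place of the saddle point in terms of bond order, the blind forecast that the transition state would be early does not hold: the two forming and breaking bonds have made 49% of their change in bond order at the transition state, on average: by that measure (under 40% early, over 60% late) it is central; where it lies on the way, in per cent of the stretch, is another measure.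

Do C5-C4 and C5-C2 change together or one after the other? The blind forecast that the two bonds would change together along the path holds: along the path C5-C4 and C5-C2 change together. Taken bond by bond, C5-C4 reaches half of its change at 51% of the stretch of the path in which the bonds change, and C5-C2 reaches half of its change at 52% of that stretch. The blind forecast that the path would run in one stage holds: along the path the bonds change in one stage.

How high is the saddle point? The larger basis and the second functional give a 23.6 kcal/mol barrier at ωB97M-V/def2-TZVP//B3LYP-D3(BJ)/def2-SVP in the gas phase, in electronic energy, above the minimum at the reactant end of the path. Beside it stands a 21.3 kcal/mol barrier at B3LYP-D3(BJ)/def2-SVP in the gas phase, in electronic energy, above the minimum at the reactant end of the path. The blind forecast of 23.0 kcal/mol for the barrier in electronic energy above the minimum at the reactant end of the path at B3LYP-D3(BJ)/def2-SVP in the gas phase lies 1.7 kcal/mol over the calculated value and counts as a hit.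

The bonds at C5 come up once more on the far side of the saddle point, with C5-C2 and C5-C4 again the pair to read. The point at 74% of the stretch of the path in which the bonds change has an electronic energy at B3LYP-D3(BJ)/def2-SVP in the gas phase of 10.6 kcal/mol above the minimum at the reactant end of the path, with 1.64 Å for C5-C2 (bond order 0.81), 2.11 Å for C5-C4 (0.14). The point at 74% of that stretch is not the path's end: its energy stands 14.8 kcal/mol above the minimum at the product end of the path. The step as a whole has a reaction energy of -4.2 kcal/mol at B3LYP-D3(BJ)/def2-SVP in the gas phase, in electronic energy, between the minima at the two ends of the path.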